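Frontier orbital energies open this case, for a pair of molecules in which partner A is `C[c:5]1nc[cH:9][n:4][n:1]1`, which bears N1, N4, C5 and C9, and partner B is `[CH:2]#[C:6]CC`, which bears C2 and C6. The calculation places the HOMO of partner A at -6.4 eV at B3LYP-D3(BJ)/def2-SVP and the LUMO of partner A at -2.1 eV at B3LYP-D3(BJ)/def2-SVP. Partner B has the HOMO of partner B at -7.3 eV at B3LYP-D3(BJ)/def2-SVP and the LUMO of partner B at 1.0 eV at B3LYP-D3(BJ)/def2-SVP. Which occupied orbital stands nearer an empty orbital of the other molecule? The gap from the HOMO of partner A to the LUMO of partner B at B3LYP-D3(BJ)/def2-SVP, 7.5 eV, is larger than the gap from the HOMO of partner B to the LUMO of partner A at B3LYP-D3(BJ)/def2-SVP, 5.2 eV. Whether charge moves from partner B to partner A is a question for the saddle point.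

The change as drawn is `C[c:5]1nc[cH:9][n:4][n:1]1.CC[C:6]#[CH:2]>>CC[c:6]1[cH:9]cn[c:5](C)[cH:2]1.[N:4]#[N:1]`. As drawn, from left to right, this step is a Diels-Alder reaction of a triazine or pyridazine with an alkyne in which dinitrogen leaves in the same kinetic step. From the saddle point the path followed at this level leads down to the aromatic ring and dinitrogen and passes the bicyclic adduct's geometry without stopping at a minimum.

The ring of partner A has six atoms. C5 carries a methyl group and is bonded to N1; N1 is bonded to N4, and N4 to C9, which carries a hydrogen. In partner B, C2 is the alkyne end with a hydrogen and C6 the end with the ethyl group. Two bonds form, C5-C2 and C9-C6. Two bonds break, C5-N1 and N4-C9, and N1 and N4 leave as dinitrogen. The new ring also has six atoms, now with one nitrogen among them. Do the two new bonds reach the saddle point equally formed, with a group on C5 and on C6 and a hydrogen on C2 and on C9? Have C5-N1 and N4-C9 begun to give way there, or do they wait for the new bonds? Where between the two ends does the saddle point lie?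

By bond order is meant the Wiberg bond order in the IAO basis, by charge the IAO charge, at B3LYP-D3(BJ)/def2-SVP. The two ring bonds that must break start from C5-N1 measuring 1.34 Å at the reactant end of the path and N4-C9 measuring 1.33 Å. The optimised saddle point has 2.14 Å for C5-C2 and 2.19 Å for C9-C6 and 1.39 Å for C5-N1 and 1.38 Å for N4-C9 at the transition state. Bond orders give the degree of change. C5-C2 has covered 26% of the way to its product bond order, and C9-C6 has covered 24% of the way to its product bond order. At the transition state, C5-C2 and C9-C6 are about equally far along. For the ring bonds, C5-N1 has covered 16% of the way to its product bond order at the transition state, and N4-C9 has covered 16% of the way to its product bond order. The four forming and breaking bonds have made 20% of their change in bond order on average, and the saddle point is early. Along the path C5-C2 and C9-C6 change together, and along the path C5-N1 and N4-C9 change together. Along the path C5-N1 lags behind C5-C2, and along the path C9-C6 changes before N4-C9. The path runs in two stages through a single transition state, with no minimum between them.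

Now the direction of charge: partner B has given up 0.06 e of charge at the transition state, and partner A has taken up 0.06 e of charge at the transition state. The saddle point has a single imaginary frequency of 495i cm-1. Which bonds carry that motion? Of the stretching of the four forming and breaking bonds in the imaginary mode, C5-C2 makes up 50%, and of the stretching of the four forming and breaking bonds in the imaginary mode, C9-C6 makes up 47%.

How high is the climb, and where does the step end? Unless the sentence names something else, read every energy as electronic energy at PBE0-D3(BJ)/def2-SVP on geometries from B3LYP-D3(BJ)/def2-SVP in the gas phase and every barrier as measured from the complex of the two partners. With the saddle point and the minima on both sides kept as optimised at B3LYP-D3(BJ)/def2-SVP, the barrier in electronic energy above the complex of the two partners in the gas phase comes to 26.8 kcal/mol at B3LYP-D3(BJ)/def2-SVP, 26.3 kcal/mol at M06-2X/6-31G(d), 29.8 kcal/mol at ωB97X-D/def2-SVP, 31.0 kcal/mol at ωB97X-D/def2-TZVP and 23.2 kcal/mol at PBE0-D3(BJ)/def2-SVP. The step closes with a -94.6 kcal/mol reaction energy in electronic energy between the minima at the two ends of the path at PBE0-D3(BJ)/def2-SVP//B3LYP-D3(BJ)/def2-SVP in the gas phase.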